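What lay before the forecaster was the pair of drawn structures, the two bonds that change, and the method and medium of the calculation that was to follow; no energy, no distance and no charge from that calculation was available to it. The reaction as drawn is `[Br-:6].FC(F)(F)[CH2:8][Br:2]>>FC(F)(F)[CH2:8][Br:6].[Br-:2]`. A free bromide ion stands on each side of the arrow, and the organic molecule on each side has the same connectivity: a methylene carbon, C8, that carries a trifluoromethyl group and one bromine. Br6-C8 forms and C8-Br2 breaks. For the naming used below, partner A is `[Br-]`, which bears Br6, and partner B is `FC(F)(F)CBr`, which bears Br2 and C8.

From these structures the forecaster reasoned that the incoming and the departing group are the same element, so that the two ends of the path should be mirror images of each other. It reasoned that the transition state would therefore be central, and it expected the two partial bonds to bromine to be equal in length. For those lengths the forecaster assumed an ordinary single bond between carbon and bromine as the starting value, and it expected each partial bond to be stretched beyond that value by a fixed share. On the barrier the forecaster thought that the trifluoromethyl group would pull electron density from C8 and could ease the approach of the anion. It also expected the same group to take away density that would otherwise support a transition state in which negative charge spreads over both bromines. The forecaster judged that the barrier counted from the complex should be close to that of an ordinary primary bromide exchange, and it expected the trifluoromethyl group to place it somewhat above that reference.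

The calculation can be taken in the same sequence, geometry before energy. As to the shape of the path, the path has a single stage. In the bound substrate the optimised structure has a C8-Br2 distance of 1.95 Å at the reactant end of the path, and the new bond ends with a Br6-C8 distance of 1.95 Å at the product end of the path. The saddle point is where the two distances can be set side by side. On the side of the incoming bromide the optimised structure shows a Br6-C8 distance of 2.55 Å at the transition state. For this distance, the forecast of 2.48 Å for Br6-C8 is 0.07 Å shorter than the calculated value and counts as a hit. The bond to the departing bromide is found with a C8-Br2 distance of 2.53 Å. The forecast of 2.48 Å for C8-Br2 is 0.05 Å shorter than the calculated value and counts as a hit. The three reacting atoms enclose an angle Br6-C8-Br2 of 158° at the transition state.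

How far the exchange has come at that point is a matter of bond orders and charges, and here the bond orders are of Wiberg's kind, in the IAO basis and the charges are IAO charges, at B3LYP-D3(BJ)/ma-def2-SVP (with p functions on hydrogen). The analysis assigns Br6-C8 with a bond order of 0.45 at the transition state and C8-Br2 with a bond order of 0.47. Expressed as progress, Br6-C8 has made 44% of its change in bond order, and C8-Br2 has made 54% of its change in bond order. The charges can be followed atom by atom: the incoming bromide carries -0.97 e on Br6 at the reactant end of the path and -0.59 e on Br6 at the transition state. The departing bromine carries -0.05 e on Br2 at the reactant end of the path and -0.58 e on Br2 at the transition state. Regarding the place of the saddle point along the path, the blind forecast that the transition state would be central holds: this is a central transition state.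

Energies come next, and a convention is needed for them: unless something else is named, an energy here is an electronic energy at ωB97M-V/def2-TZVP on geometries from B3LYP-D3(BJ)/ma-def2-SVP (with p functions on hydrogen) in a conductor-like polarizable continuum model of acetonitrile, and a barrier is counted from the complex of the two partners; the geometries were optimised in that medium too. Between the two ends the calculation gives a 0.0 kcal/mol reaction energy in electronic energy between the minima at the two ends of the path at ωB97M-V/def2-TZVP//B3LYP-D3(BJ)/ma-def2-SVP (with p functions on hydrogen) in a conductor-like polarizable continuum model of acetonitrile. A decomposition of the climb from the separated molecules is also available: the 0.0 kcal/mol of electronic energy to distort partner A, the 35.5 kcal/mol of electronic energy to distort partner B and the electronic interaction energy of -12.8 kcal/mol between them add up to the barrier of 22.7 kcal/mol in electronic energy above the separated molecules at B3LYP-D3(BJ)/ma-def2-SVP (with p functions on hydrogen) in a conductor-like polarizable continuum model of acetonitrile. Counted from the complex, the computed path has a barrier of 31.0 kcal/mol in electronic energy above the complex of the two partners at ωB97M-V/def2-TZVP//B3LYP-D3(BJ)/ma-def2-SVP (with p functions on hydrogen) in a conductor-like polarizable continuum model of acetonitrile. On this height, the blind forecast of 16.0 kcal/mol for the barrier in electronic energy above the complex of the two partners at ωB97M-V/def2-TZVP//B3LYP-D3(BJ)/ma-def2-SVP (with p functions on hydrogen) in a conductor-like polarizable continuum model of acetonitrile lies 15.0 kcal/mol under the calculated value.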